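I start with the drawings. The benzyl member is `[N-:7]=[N+:6]=[N:3][C:2](=O)[CH2:8]CCc1ccccc1` and the dimethylcarbamoyl member is `CN(C)C(=O)C[CH2:8][C:2](=O)[N:3]=[N+:6]=[N-:7]`. In both, C2 carries the carbonyl oxygen, the azide nitrogen N3 and the methylene C8. The benzyl step, with labels on the reacting atoms, is `O=[C:2]([N:3]=[N+:6]=[N-:7])[CH2:8]CCc1ccccc1>>[N:7]#[N:6].O=[C:2]=[N:3][CH2:8]CCc1ccccc1`. The dimethylcarbamoyl member carries the same labels. C8-C2 breaks. C8-N3 forms. N3-N6 breaks, and N6 and N7 leave as dinitrogen. C2-N3 rises to a double bond, and N6-N7 rises to a triple bond.

Where is the change? C8 gains one bond and loses another. The carbon next to C8 is a methylene in both members. That carbon holds the varied group: a benzyl in one member, a dimethylcarbamoyl in the other. The change stands next to a reacting atom, on no atom that gains or loses a bond.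

What should that do? The forecaster reasoned that the barrier would depend on how well the electrons of C8-C2 could push toward N3. It expected the benzyl tail to behave as a neutral hydrocarbon chain with hardly any inductive effect at C8. It thought the carbonyl of the dimethylcarbamoyl group would drain electron density from C8-C2. It reasoned that this carbonyl would destabilize positive character on C8 at the transition state. The forecaster expected the benzyl member to have the lower barrier. It guessed a gap that would be real but small.

Now the energies: what follows is electronic energy at ωB97M-V/def2-TZVP on geometries from B3LYP-D3(BJ)/def2-SVP in the gas phase wherever nothing else is named, with each barrier counted from the reactant at its lowest located minimum. The blind forecast that the benzyl member would have the lower barrier holds: the barrier in electronic energy above the reactant at its lowest located minimum at ωB97M-V/def2-TZVP//B3LYP-D3(BJ)/def2-SVP in the gas phase for the dimethylcarbamoyl member, 30.2 kcal/mol, is higher than that for the benzyl member, 28.0 kcal/mol. As for the size, the blind forecast of 1.5 kcal/mol for the gap by which the benzyl member would lie below the other, both barriers taken in electronic energy above the reactant at its lowest located minimum at ωB97M-V/def2-TZVP//B3LYP-D3(BJ)/def2-SVP in the gas phase, came out 0.7 kcal/mol too small, which counts as a hit.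

Member against member, the barrier in electronic energy above the reactant at its lowest located minimum at ωB97M-V/def2-TZVP//B3LYP-D3(BJ)/def2-SVP in the gas phase of the benzyl member lies 2.2 kcal/mol below that of the dimethylcarbamoyl member. I fix that and go to the saddle points.

Charges are IAO charges and bond orders are Wiberg bond orders in the IAO basis, at B3LYP-D3(BJ)/def2-SVP. The position along the path comes next: the transition state is early in both members.

C8 stands next to the change. The bonds to ask about now are C8-C2 and C8-N3. I hold C8-C2 against N3-N6: at the transition state of the benzyl member, N3-N6 is further along than C8-C2, and at the transition state of the dimethylcarbamoyl member, C8-C2 is less advanced than N3-N6. Then C8-N3 against N3-N6: at the transition state of the benzyl member, N3-N6 is further along than C8-N3, and at the transition state of the dimethylcarbamoyl member, C8-N3 is less advanced than N3-N6.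

Now the distances and charges, member beside member. The two members are about the same in the C8-N3 distance, the C8-C2 distance, the N3-N6 distance, the charge on C8, the charge on C2, the charge on N3 and the charge on N6, all at the transition state.

The products come next: the reaction energy in electronic energy between the separate, relaxed molecules of the two sides at ωB97M-V/def2-TZVP//B3LYP-D3(BJ)/def2-SVP in the gas phase for the dimethylcarbamoyl member, -51.5 kcal/mol, is higher than that for the benzyl member, -52.6 kcal/mol.

One more pair of barriers stands beside these: the barrier in electronic energy above the reactant at its lowest located minimum at B3LYP-D3(BJ)/def2-SVP in the gas phase for the dimethylcarbamoyl member, 38.7 kcal/mol, is higher than that for the benzyl member, 36.3 kcal/mol.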